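The question is how high the barrier of the step `N#CC[N:6]=[N+:7]=[N-:3].C[C:8]#[C:1]c1ccccn1>>C[c:8]1[n:3][n:7][n:6](CC#N)[c:1]1-c1ccccn1` stands, how long its two forming bonds are at the transition state, and where that transition state lies on the path.

The forecaster could see the structures, the bonds that change, the level, the medium and what was asked, and it could see no number of the calculation. As drawn, from left to right, this step is a 1,3-dipolar cycloaddition of an azide to an alkyne. Partner A is `N#CC[N:6]=[N+:7]=[N-:3]`, which bears N3, N6 and N7, and partner B is `C[C:8]#[C:1]c1ccccn1`, which bears C1 and C8.

In partner A a methylene carbon joins the cyano group to N6, N6 is bonded to N7, and N7 is bonded to the terminal N3. As drawn, N7 carries the formal positive charge and N3 the formal negative one. In partner B, C1 and C8 are the two carbons of the triple bond; C8 bears a methyl group, and C1 bears a pyridine ring through the ring carbon next to the ring nitrogen. The drawing demands two new bonds: N6-C1 forms and N3-C8 forms. The product holds a five-membered ring of three nitrogens and two carbons, with the pyridine ring and the methyl group on neighbouring ring carbons and the cyanomethyl group on a ring nitrogen.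

The forecaster reasoned that the cost would lie in lost pi bonding and in bending the two linear partners. It reasoned that the cyanomethyl group on N6 would make the terminal N3 the better electrophile. The forecaster expected N3-C8 to be the shorter forming bond at the transition state. The forecaster argued that N6-C1 would unite the two most encumbered ends. It also reasoned that the pyridine ring would need to twist out of conjugation, and that N6-C1 would therefore be the longer forming bond. On the barrier, the forecaster judged that the cyanomethyl group and the pyridine conjugation would each trim a little, and that the methyl group would add some back. The forecaster concluded that the transition state would be central, with both bonds only partly formed and the ring not yet flat.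

Turning to the calculation, what follows is electronic energy at ωB97X-D/def2-TZVP on geometries from B3LYP-D3(BJ)/def2-SVP in the gas phase, with each barrier counted from the complex of the two partners, wherever nothing else is named. The path runs in one stage. Across the step as drawn, the energy comes out as a reaction energy of -65.4 kcal/mol between the minima at the two ends of the path, in electronic energy at ωB97X-D/def2-TZVP//B3LYP-D3(BJ)/def2-SVP in the gas phase. The climb to the transition state amounts to a barrier of 29.4 kcal/mol above the complex of the two partners, in electronic energy at ωB97X-D/def2-TZVP//B3LYP-D3(BJ)/def2-SVP in the gas phase. The blind forecast of 27.5 kcal/mol for the barrier in electronic energy above the complex of the two partners at ωB97X-D/def2-TZVP//B3LYP-D3(BJ)/def2-SVP in the gas phase turned out 1.9 kcal/mol too low, which counts as a hit.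

Now the geometry of that saddle point, one forming bond at a time. The optimised structure has N6-C1 measuring 2.22 Å at the transition state. The forecast of 2.32 Å for N6-C1 turned out 0.10 Å too long, which counts as a hit. At the terminal nitrogen the structure shows N3-C8 measuring 2.19 Å. The forecast of 2.15 Å for N3-C8 turned out 0.04 Å too short, which counts as a hit. For comparison, the finished ring has N6-C1 measuring 1.37 Å at the product end of the path and N3-C8 measuring 1.36 Å.

By bond order is meant the Wiberg bond order in the IAO basis, by charge the IAO charge, at B3LYP-D3(BJ)/def2-SVP. How far have the bonds come at the saddle point? The forming bonds carry a bond order of 0.25 for N6-C1 at the transition state and a bond order of 0.28 for N3-C8. Within the partners themselves, the structure has a bond order of 2.13 for N7-N3 and a bond order of 2.42 for C1-C8. Between the partners, partner A has taken up 0.03 e of charge at the transition state, while partner B has given up 0.03 e of charge at the transition state. At N6 the calculation sets a charge of -0.29 e on N6 at the reactant end of the path beside a charge of -0.19 e on N6 at the transition state. At C1 the pair is a charge of -0.10 e on C1 at the reactant end of the path and a charge of -0.05 e on C1 at the transition state. N6-C1 stands at 21% of its change in bond order, and N3-C8 stands at 21% of its change in bond order. At the transition state, N6-C1 and N3-C8 are about equally far along. On average the two forming bonds stand at 21% of their change in bond order at the transition state. On where the saddle point lies along the path: the blind forecast that the transition state would be central does not hold: the transition state is early.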